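The ring of atoms in which the bonds change can be read off the reaction itself: `CC(=O)[C:6]#[N+:5][O-:1].CC(=O)N(C)[CH:9]=[CH2:7]>>CC(=O)N(C)[C@@H:9]1[C:6](C(C)=O)=[N:5][O:1][CH2:7]1`. At the saddle point the reacting atoms form a ring of five atoms, running O1, N5, C6, C9, C7 and back to O1.

Which partner brings which atoms? The nitrile oxide `CC(=O)[C:6]#[N+:5][O-:1]` brings a chain of three. C6 bears an acetyl group and is triply bonded to N5, N5 carries a formal plus charge, and O1, bonded to N5, carries a formal minus charge. The partner `[CH2:7]=[CH:9]N(C)C(C)=O` brings two atoms. C9 and C7 share a double bond, C7 is a methylene end, and C9 bears one hydrogen and the nitrogen of an amide. That nitrogen also carries a methyl group and an acetyl group.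

Which end of the chain meets which carbon of the double bond? The labels of the product settle this. C6 is joined there to C9, the carbon with the amide nitrogen, and O1 is joined to C7, the methylene end. So two bonds form, C6-C9 and O1-C7, in the same step.

What becomes of the bonds already present? The triple bond C6-N5 becomes a double bond, and C9-C7 drops to a single bond. Neither N5 nor O1 carries a formal charge in the drawn product.

What does that product look like? The product `CC(=O)[C:6]1=[N:5][O:1][CH2:7][C@@H:9]1N(C)C(C)=O` has a ring of five atoms, in which one oxygen and one nitrogen are bonded to each other. C6 keeps its acetyl group, C9 keeps the amide nitrogen and is the one stereocentre as drawn, and C7 is a ring methylene between C9 and O1.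

How high is the barrier of this step?

Energies are electronic, at B3LYP-D3(BJ)/def2-SVP; the barrier is counted from the complex of the two partners; each number in a solvent rests on single points at the gas-phase geometries and is set against the gas phase; 0.5 kcal/mol or less counts as about the same. For this step the calculation finds a barrier of 21.4 kcal/mol in the gas phase. Acetonitrile lowers the barrier by 3.0 kcal/mol in the conductor-like model and lowers it by 2.6 kcal/mol in SMD. Toluene lowers the barrier by 1.5 kcal/mol in the conductor-like model and lowers it by 1.0 kcal/mol in SMD. Of the two solvents in the conductor-like model, acetonitrile gives the lower barrier, by 1.5 kcal/mol.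

By charge is meant the IAO charge. The labelled atoms are O1, N5 and C6 of the nitrile oxide chain and C7 and C9 of the double bond, and at them C6-C9 and O1-C7 form, C6-N5 becomes a double bond, and C9-C7 drops to a single bond. Signs aside, the labelled atoms bear 0.29 e less charge at the transition state than at the reactant end of the path. Of every 100 steps computed alike whose labelled atoms bear over 0.10 e less charge, signs aside, at the transition state, acetonitrile in the conductor-like model lowers the barrier in 31, leaves it about the same in 36 and raises it in 33: this step is one of the 31 with the lower barrier; in SMD acetonitrile lowers this step's barrier.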